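`CC(N)[CH:8](N)[OH:9]>>CC(N)[C:8](N)=[O:9].[H][H]` Of the bond between the hydroxyl oxygen and its hydrogen, the bond between the carbinol carbon and its hydrogen, and the new bond between these two hydrogens, which has come furthest at the transition state?

The starting molecule `CC(N)[CH:8](N)[OH:9]` is a three-carbon chain: a methyl group, a carbon with an amino group, and an end carbon that holds an amino group, a hydroxyl group and one hydrogen. It goes to the amide `CC(N)[C:8](N)=[O:9]` and dihydrogen `[H][H]`. H9-H8 forms, while C8-H8 and O9-H9 break, and the reacting atoms make a ring of four atoms. In the calculation the product end of the path is one complex in which the product molecules lie side by side.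

Bond by bond, the Wiberg order (IAO basis, at B3LYP-D3(BJ)/def2-SVP) at the reactant end of the path, then at the transition state, then at the product end: H9-H8 0.00, 0.28, 0.98; C8-H8 0.93, 0.21, 0.00; O9-H9 0.87, 0.52, 0.01; C8-O9 0.94, 1.17, 1.69. C8-H8 joins the end carbon to its only hydrogen, H9-H8 is the bond of the departing dihydrogen, and among the bonds that form or break the one furthest along at the transition state is C8-H8, which breaks, at 78% of its change in bond order; the one least far along is H9-H8, which forms, at 28%. Over the bonds that form or break (H9-H8, C8-H8 and O9-H9), and not over those that only change their order, the synchronicity at the transition state comes to 0.71; at 1 all of them would have gone through the same share of their change in bond order.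

Atom by atom, the IAO charge, at B3LYP-D3(BJ)/def2-SVP, in e at the reactant end of the path, the transition state, the product end: H8 0.10, -0.48, -0.04; C8 0.20, 0.45, 0.42; O9 -0.54, -0.54, -0.51; H9 0.33, 0.29, 0.02. H8 is the hydrogen drawn on the carbon that bears the hydroxyl and amino groups, and H8 is more negative at the transition state than at either end of the path: by 0.58 e than at the reactant end, by 0.44 e than at the product end. C8 is that carbon itself, the carbonyl carbon of the amide, and the largest shift toward positive charge among the named atoms on the way to the transition state is C8's: 0.25 e. Reactant end of the path, transition state, product end: in that order, the sum of the Wiberg orders of the changing bonds that end at one atom: H8 (H9-H8 and C8-H8): 0.93, 0.49, 0.98, the transition state's the lowest of the three; C8 (C8-H8 and C8-O9): 1.87, 1.38, 1.69, the transition state's the lowest of the three. Lowest at the transition state, by 0.10 or more against both ends, in 95, neither lowest nor highest by that much in 5, highest in 0: that is how the sum of the orders of an atom's changing bonds stands in every 100 named atoms, in the steps computed for this set as this one was, that have two or more such bonds and are more negative at the transition state than at either end of the path; H8 is among the 95 with the lowest sum at the transition state.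

For this loss of dihydrogen across the C8-O9 bond the computed path has a barrier of 69.8 kcal/mol in electronic energy above the minimum at the reactant end of the path at ωB97M-V/def2-TZVP//B3LYP-D3(BJ)/def2-SVP in the gas phase.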